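The reactant `C=[C:2]=[CH:1][CH2:7][O:8][CH3:5]` is an allene whose end carbon C1 carries a methylene group, C7. That methylene is bonded to the ether oxygen O8, and O8 bears a methyl group, C5, with H5 as one of its hydrogens. C2 is the middle carbon of the allene, next to C1.

Two reactions are drawn for this molecule. In channel 2, `C=[C:2]=[CH:1][CH2:7][O:8][CH3:5]>>C=[CH:2][CH:1]=[CH2:7].[O:8]=[CH2:5]`, the new bond C2-H5 forms, C5-H5 breaks and C7-O8 breaks. In the products C5-O8 rises to a double bond, C7-C1 rises to a double bond and C1-C2 drops to a single bond. The reacting atoms make a ring of six, and the product side holds two molecules, `C=CC=C` and `C=O`. In channel 1, `C=[C:2]=[CH:1][CH2:7][O:8]C>>C=[C:2]([O:8]C)[CH:1]=[CH2:7]`, the methoxy group changes its carbon: O8-C2 forms and C7-O8 breaks, in a ring of four atoms, and the single product is `C=CC(=C)OC`.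

The forecaster reasoned that the ring of four would give poor overlap with the allene orbitals. It thought that oxygen could not easily keep partial bonds to both carbons at once, so much carbon-oxygen breaking would be needed before new bonding pays back. The ring of six was expected to allow comfortable angles for every partial bond. The forecaster argued that the middle allene carbon should take up hydrogen readily, since a conjugated diene would result, and that the leaving oxygen would be steadied by its growing double bond to the methyl carbon. The forecaster expected that channel 2 would have the lower barrier, by a clear gap.

Now the saddle points. For channel 2 the calculation gives 1.38 Å for C2-H5 and 1.34 Å for C5-H5 and 1.87 Å for C7-O8 at the transition state of channel 2. For what follows, bond orders are Wiberg bond orders in the IAO basis, at B3LYP-D3(BJ)/def2-SVP on the data set's geometries. On the hydrogen transfer of channel 2: C2-H5 has made 45% of its change in bond order at the transition state of channel 2, and C5-H5 has made 47% of its change in bond order. For the ether bond, C7-O8 has made 50% of its change in bond order. The calculation finds that at the transition state of channel 2, C5-H5 and C2-H5 are about equally far along, and that C7-O8 and C2-H5 are about equally far along at the transition state of channel 2.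

For channel 1 the calculation gives 1.95 Å for O8-C2 and 1.96 Å for C7-O8 at the transition state of channel 1. On the bond orders there: O8-C2 has made 42% of its change in bond order, and C7-O8 has made 50% of its change in bond order. By the calculation, the transition state is central in both channels.

Next the energies: energies are given in electronic energy at B3LYP-D3/TZVP in the gas phase, unless something else is named, and a barrier is counted from the reactant as the data set optimised it on its own. The energies are the RGD1 data set's own, at B3LYP-D3/TZVP; the set assigned each saddle point to its reaction with a trained classifier and reports no path followed from any of them at a DFT level; bond orders and charges are ours, at B3LYP-D3(BJ)/def2-SVP on the data set's geometries. On which barrier lies where: the blind forecast that channel 2 would have the lower barrier holds: the barrier in electronic energy at B3LYP-D3/TZVP in the gas phase (above the reactant as the data set optimised it on its own) on channel 1, 58.7 kcal/mol, is higher than that on channel 2, 41.9 kcal/mol. The calculation finds that the barrier in electronic energy at B3LYP-D3/TZVP in the gas phase (above the reactant as the data set optimised it on its own) of channel 2 lies 16.8 kcal/mol below that of channel 1. By these barriers, channel 2 is favoured over channel 1, of the channels that the data set holds from this reactant. On the size of the gap: the blind forecast of 12.0 kcal/mol for the gap by which channel 2 would lie below the other, both barriers taken in electronic energy at B3LYP-D3/TZVP in the gas phase (above the reactant as the data set optimised it on its own), came out 4.8 kcal/mol too small. For the two product sides the calculation finds that the reaction energy in electronic energy at B3LYP-D3/TZVP in the gas phase (between the molecules of the two sides, each as the data set optimised it on its own) on channel 2, -6.0 kcal/mol, is higher than that on channel 1, -19.4 kcal/mol.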